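What sits on the reacting atoms? The step as drawn is `[F:5][C:1][F:7].Fc1ccccc1[C:4]#[C:6]C(F)(F)F>>Fc1ccccc1[C:4]1=[C:6](C(F)(F)F)[C@:1]1([F:5])[F:7]`. C1 carries two fluorines, F5 and F7, and nothing else. C4 carries a phenyl ring with a fluorine beside the point of attachment. C6 carries the trifluoromethyl group. C1-C4 and C1-C6 are new bonds, and C4-C6 is drawn triple on the left and double on the right. The product holds a three-membered ring. The step drawn here, read from left to right, is an addition of a singlet carbene to an alkyne (a cyclopropene forms).

What should such a step cost? From the structures one would expect the two fluorines to donate lone-pair density into the empty orbital on C1 and to make this carbene far less reactive. The forecaster reasoned that a carbene of this kind would have to cross a real barrier. The trifluoromethyl group on C6 should withdraw density from the triple bond, and that withdrawal should slow the attack. The forecaster thought that a triple bond would accept a carbene less willingly than a double bond, since the ring would have to hold a double bond.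

And what should the step release? The forecaster reasoned that the two new bonds to C1 would be paid for by one pi bond of the alkyne, by the small ring and by part of the fluorine stabilisation of the free carbene. The forecaster concluded that the addition would still lie strongly on the product side.

How high is the barrier, and counted from where? Before any number, the terms need fixing: barriers are counted from the separated molecules; unless something else is named they are given in electronic energy, in the gas phase, at ωB97M-V/def2-TZVP//B3LYP-D3(BJ)/def2-SVP. The calculation gives a barrier of 13.2 kcal/mol in electronic energy above the separated molecules at ωB97M-V/def2-TZVP//B3LYP-D3(BJ)/def2-SVP in the gas phase. As for the height of the climb, the blind forecast of 14.0 kcal/mol for the barrier in electronic energy above the separated molecules at ωB97M-V/def2-TZVP//B3LYP-D3(BJ)/def2-SVP in the gas phase lies 0.8 kcal/mol over the calculated value and counts as a hit.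

Is the separated pair the one possible zero? A second zero yields a barrier of 16.1 kcal/mol in electronic energy above the complex of the two partners at ωB97M-V/def2-TZVP//B3LYP-D3(BJ)/def2-SVP in the gas phase. How far apart do the two zeros lie at the level that produced the geometries? Counted from the complex of the two partners the barrier in electronic energy at B3LYP-D3(BJ)/def2-SVP in the gas phase is 4.7 kcal/mol higher than counted from the separated molecules. Keep basis-set superposition in mind: with a double-zeta basis, partners that sit close use each other's basis functions, so the complex and the saddle point both come out a few kcal/mol too low relative to the separated molecules.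

What happens when the geometries stay and the method changes? With the saddle point and the minima on both sides kept as optimised at B3LYP-D3(BJ)/def2-SVP, the barrier in electronic energy above the separated molecules in the gas phase comes to 5.7 kcal/mol at B3LYP-D3(BJ)/def2-SVP, 3.5 kcal/mol at B3LYP-D3(BJ)/6-31G(d), 10.7 kcal/mol at M06-2X/6-311+G(d,p), 4.6 kcal/mol at PBE0-D3(BJ)/def2-SVP and 13.2 kcal/mol at ωB97M-V/def2-TZVP. Each change can be taken on its own. Staying with the same functional, in electronic energy in the gas phase, the change from B3LYP-D3(BJ)/def2-SVP to B3LYP-D3(BJ)/6-31G(d)//B3LYP-D3(BJ)/def2-SVP lowers the barrier, counted from the separated molecules, by 2.2 kcal/mol. Staying with the same basis set, in electronic energy in the gas phase, the change from B3LYP-D3(BJ)/def2-SVP to PBE0-D3(BJ)/def2-SVP//B3LYP-D3(BJ)/def2-SVP lowers the barrier, counted from the separated molecules, by 1.1 kcal/mol. Changing functional and basis set at once, in electronic energy in the gas phase, the change from B3LYP-D3(BJ)/def2-SVP to M06-2X/6-311+G(d,p)//B3LYP-D3(BJ)/def2-SVP raises the barrier, counted from the separated molecules, by 5.0 kcal/mol.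

Where does the step lead? The path ends with a reaction energy in electronic energy between the minima at the two ends of the path at ωB97M-V/def2-TZVP//B3LYP-D3(BJ)/def2-SVP in the gas phase that comes to -49.0 kcal/mol. The same path shows a reaction energy in electronic energy between the minima at the two ends of the path at B3LYP-D3(BJ)/def2-SVP in the gas phase that comes to -53.6 kcal/mol. The separated molecules yield a reaction energy in electronic energy between the separate, relaxed molecules of the two sides at ωB97M-V/def2-TZVP//B3LYP-D3(BJ)/def2-SVP in the gas phase that comes to -52.0 kcal/mol. The blind forecast of -38.0 kcal/mol for the reaction energy in electronic energy between the separate, relaxed molecules of the two sides at ωB97M-V/def2-TZVP//B3LYP-D3(BJ)/def2-SVP in the gas phase lies 14.0 kcal/mol over the calculated value.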